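The bonds to be made and broken can be read from the reaction as drawn, `c1ccc([N+:8](=[CH2:9])[O-:3])cc1.NC(=O)[CH:5]=[CH2:1]>>NC(=O)[C@@H:5]1[CH2:9][N:8](c2ccccc2)[O:3][CH2:1]1`: C9-C5 and O3-C1 are the new bonds, and the drawn structures show two double bonds that become single. As drawn, from left to right, this step is a 1,3-dipolar cycloaddition of a nitrone to an alkene. The nitrone `c1ccc([N+:8](=[CH2:9])[O-:3])cc1` contributes a chain of three atoms: C9, N8 and O3. C9 is a methylene carbon with two hydrogens, joined to N8 by a double bond. N8 carries the formal positive charge and a phenyl group, attached through one ring carbon. O3 is bonded to N8 alone and carries the formal negative charge. The alkene `NC(=O)[CH:5]=[CH2:1]` is acrylamide. C1 is its terminal methylene carbon with two hydrogens, and C5 bears one hydrogen and the primary amide group, attached through the carbonyl carbon. The labels pair the ends of the two molecules: C9 bonds to C5, the carbon with the amide group, and O3 bonds to C1, the methylene end. The C9-N8 double bond drops to a single bond, and the C5-C1 double bond drops to a single bond. The product `NC(=O)[C@@H:5]1[CH2:9][N:8](c2ccccc2)[O:3][CH2:1]1` is a neutral five-membered ring, the isoxazolidine, with the formal charges on N8 and O3 gone. Its nitrogen bears the phenyl group, its oxygen links N8 to C1, and C5 is now a stereocentre bearing the amide group and one hydrogen, drawn as a single enantiomer. Both barriers are electronic energies in the gas phase, counted from the complex of the two partners, on geometries from B3LYP-D3(BJ)/def2-SVP. The barriers here count from the complex to which the two molecules first bind: at B3LYP-D3(BJ)/def2-SVP it lies 7.9 kcal/mol below them, and from them the barrier would read -0.4 kcal/mol, a negative number. The depth of the complex is no sharp number here: in a double-zeta basis close partners borrow each other's basis functions, and that lowers both the complex and the transition state by a few kcal/mol against the separated molecules. This step's barrier reads 7.5 kcal/mol at B3LYP-D3(BJ)/def2-SVP and 9.9 kcal/mol at B3LYP-D3(BJ)/def2-TZVP, a move by +2.4 kcal/mol. Eight of ten of the 386 steps of its class computed alike show a move between +1.7 kcal/mol and +3.1 kcal/mol, with a median of +2.5 kcal/mol: this step lies inside that span. For a next step of this class computed alike: add the class's median to the barrier at B3LYP-D3(BJ)/def2-SVP and allow for 0.8 kcal/mol: in eight of ten or more of these steps the sum lay that near the barrier at B3LYP-D3(BJ)/def2-TZVP. For this step the sum is 10.0 kcal/mol and the barrier at B3LYP-D3(BJ)/def2-TZVP 9.9 kcal/mol: 0.1 kcal/mol apart, within the allowance; taken as it is, the barrier at B3LYP-D3(BJ)/def2-SVP misses that at B3LYP-D3(BJ)/def2-TZVP by 2.4 kcal/mol; this step is itself among the 386 steps counted.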